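`O=[C:6]([N:1]=[N+:3]=[N-:5])[CH2:2]CC(F)(F)F>>[N:5]#[N:3].O=[C:6]=[N:1][CH2:2]CC(F)(F)F`

`O=[C:6]([N:1]=[N+:3]=[N-:5])[CH2:2]COc1ccccc1>>[N:5]#[N:3].O=[C:6]=[N:1][CH2:2]COc1ccccc1`

Read from left to right, both reactions drawn here are of one class: each is a Curtius rearrangement.

Same in both: an acyl azide, with the carbonyl carbon C6 holding the azide chain N1, N3, N5 and the methylene carbon C2. The trifluoromethyl member and the phenoxy member share this whole reacting core, so one description does for both. C2-N1 forms; C2-C6 and N1-N3 break. C2 ends up on N1, and N3 and N5 leave as a unit. C6-N1 rises to a double bond, and N3-N5 goes from the double bond drawn in the azide to the triple bond of dinitrogen. The carbonyl oxygen stays on C6.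

Beyond C2 the chain has one unlabelled methylene carbon, with no bond change of its own. That carbon holds the one thing that differs: the trifluoromethyl member has a trifluoromethyl group there, attached through its carbon, and the phenoxy member has a phenoxy group, attached through its oxygen. The changed group therefore sits next to C2, on an atom that neither gains nor loses a bond. Products: dinitrogen plus an isocyanate, in which C6 is bonded to the oxygen and N1, and N1 carries C2 with the rest of the chain intact.

The energies in both media rest on the geometries optimised in the gas phase; the barriers are given in electronic energy, all of them at B3LYP-D3(BJ)/def2-SVP; for either member a barrier is the height above the reactant at its lowest located minimum; no lower barrier is named where the two lie within 1.0 kcal/mol. The barriers in the gas phase are 37.0 kcal/mol for the trifluoromethyl member and 35.6 kcal/mol for the phenoxy member; the gap is 1.4 kcal/mol, and the lower barrier is the phenoxy member's. The trifluoromethyl member's barrier stands at 36.2 kcal/mol and the phenoxy member's at 35.9 kcal/mol in a conductor-like polarizable continuum model of acetonitrile; at 0.3 kcal/mol apart the two are too close to call. The change from the gas phase to the conductor-like model of acetonitrile moves the trifluoromethyl member's barrier by -0.8 kcal/mol and the phenoxy member's by +0.3 kcal/mol; the gap between the two, counted as the phenoxy member's barrier less the trifluoromethyl member's, changes from -1.4 kcal/mol to -0.3 kcal/mol, by 1.1 kcal/mol. For the 238 pairs counted in this class, which 183 reactions make up, the same change of medium moves a barrier by 1.4 kcal/mol in the median and a pair's gap by 0.3 kcal/mol, sizes without sign; eight of ten gaps move by 0.7 kcal/mol or less; the order that is called in the gas phase, in 100 pairs, stands in the conductor-like model of acetonitrile in 85, is turned round in none and is too close to call in 15; this pair is one of those counted. When a further pair of the class is taken up, carry the gap over from the gas phase to the conductor-like model of acetonitrile unchanged and allow 0.7 kcal/mol, which covers eight cases of ten; a barrier by itself moves by 1.4 kcal/mol in the median, at least twice as far as a gap (0.3 kcal/mol); these numbers are on the change of medium alone, not on how true the continuum model is. Worked on this pair: a move of 1.1 kcal/mol, beyond the allowance of 0.7 kcal/mol; the phenoxy member has the lower barrier in the gas phase; in the conductor-like model of acetonitrile the two are too close to call.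

How often such an estimate holds was counted on some computed cases of the class; for further cases it may hold less often.

On the same geometries the more reliable ωB97M-V/def2-TZVP gives gas-phase barriers of 28.2 kcal/mol for the trifluoromethyl member and 27.1 kcal/mol for the phenoxy member.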